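Start with the compound as drawn, at the reactant end of the path: `C[C:2]1=[C:9](c2cccc(F)c2)[CH2:4][S:6](=O)(=O)[CH2:3]1`. It is a five-membered ring with one sulfur and four carbons. Walking round it from C2, one meets C9, C4, S6 and C3, and then C2 again. The sulfur, S6, carries two oxygens and is bonded to two methylene carbons, C3 and C4. C3 hangs on C2 and C4 hangs on C9, and C2 and C9 share the one double bond in the ring. C2 carries a methyl group. C9 carries a phenyl ring with a fluorine in the meta position.

As drawn, from left to right, this step is a cheletropic loss of sulfur dioxide from a 3-sulfolene to a diene.

On the drawing, the bookkeeping is simple. The products are sulfur dioxide, `O=[S:6]=O`, and the open-chain diene `[CH2:3]=[C:2](C)[C:9](=[CH2:4])c1cccc(F)c1`. To get there, two bonds break: C4-S6 and C3-S6. The sulfur leaves with both its oxygens. C4-C9 rises to a double bond, C2-C3 rises to a double bond, and C9-C2 drops to a single bond. In the diene the four carbons C3, C2, C9 and C4 form a chain, with a double bond at each end of it and the single bond C9-C2 in the middle. The methyl group and the aryl ring stay on C2 and C9, and nothing in the drawing touches them. That makes five bonds to keep an eye on, and the two to sulfur are the ones that actually come apart.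

The questions are the ones anybody planning this step asks. Where on the path does the top of the climb lie? How high is it? Does the path stop at an intermediate on the way? What is left of the two sulfur bonds at the top? And where does the product end stand in energy against the starting ring?

Two conventions come first. By bond order is meant the Wiberg bond order in the IAO basis, by charge the IAO charge. The level is B3LYP-D3(BJ)/def2-SVP in the gas phase and the energies are given in electronic energy, unless something else is named; a barrier is counted from the minimum at the reactant end of the path.

Now the ring itself, with attention on the two carbon-sulfur bonds that have to go. At 1% of the stretch of the path in which the bonds change the electronic energy at B3LYP-D3(BJ)/def2-SVP in the gas phase is 6.3 kcal/mol above the minimum at the reactant end of the path, with C4-S6 at 1.88 Å (bond order 0.71), C3-S6 at 1.85 Å (0.72).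

Next, look for the top of the climb, with the same two bonds in view. The transition state lies at 54% of the stretch of the path in which the bonds change. Judged by how far the bond changes have come, the transition state is central.

How high is that top? The climb comes out as a barrier in electronic energy above the minimum at the reactant end of the path at B3LYP-D3(BJ)/def2-SVP in the gas phase that comes to 20.6 kcal/mol. Beside it stands a barrier in electronic energy above the minimum at the reactant end of the path at ωB97M-V/def2-TZVP//B3LYP-D3(BJ)/def2-SVP in the gas phase that comes to 35.0 kcal/mol.

Is there a stopping place on the way, some intermediate where the molecule can sit? The path has a single stage.

Back at the top, the thing to look at is the pair of sulfur bonds once more, and what remains of them. At 54% of the stretch of the path in which the bonds change the electronic energy at B3LYP-D3(BJ)/def2-SVP in the gas phase is 20.6 kcal/mol above the minimum at the reactant end of the path, with C4-S6 at 2.42 Å (bond order 0.30), C3-S6 at 2.17 Å (0.43). At 54% of that stretch the path is not yet at its end: the energy there lies 18.9 kcal/mol above the minimum at the product end of the path. The step carries a reaction energy in electronic energy between the minima at the two ends of the path at B3LYP-D3(BJ)/def2-SVP in the gas phase that comes to 1.7 kcal/mol. The def2-SVP basis is too small for the bonds of oxidised sulfur. For steps of this kind the more reliable ωB97M-V/def2-TZVP puts the reaction energy about 13 kcal/mol higher than B3LYP-D3(BJ)/def2-SVP does, which would make it about +15 kcal/mol for this step.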